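`Cl[C@H:2]1[CH2:1][C@H:11]2[CH:3]=[CH:8][C@@H:6]1[CH:5]=[CH:10]2>>Cl[CH:2]=[CH2:1].[cH:11]1[cH:3][cH:8][cH:6][cH:5][cH:10]1`

`C[C@@H:2]1[CH2:1][C@@H:11]2[CH:3]=[CH:8][C@H:6]1[CH:5]=[CH:10]2>>C[CH:2]=[CH2:1].[cH:11]1[cH:3][cH:8][cH:6][cH:5][cH:10]1`

The two reactions shown share their class: either one, taken from left to right as drawn, is a retro-Diels-Alder loss of an alkene from a bicyclooctadiene to an arene.

The single change between the two structures is the group on C2: a chlorine atom in the chloro member, a methyl group in the methyl member. On the left-hand side of each reaction stands one bicyclic molecule, with bridgeheads C11 and C6 joined by three two-carbon bridges: C2-C1, C3-C8 and C5-C10, with C3-C8 and C5-C10 drawn as double bonds. On the right-hand side stand two molecules, benzene and an alkene: chloroethene in the chloro member, propene in the methyl member. In both members C11-C1 and C6-C2 break. C2-C1 rises to a double bond. C11, C3, C8, C6, C5 and C10 make up the benzene ring, where C11-C3, C11-C10, C8-C6 and C6-C5 gain double-bond character. The group sits on C2 on both sides: on the left on an atom of the breaking bond C6-C2, on the right on a carbon of the double bond C2-C1.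

Two reaction energies within 1.0 kcal/mol of each other are too close to call; otherwise the more negative one is named as the lower; for both members the reaction energy is taken between the separate, relaxed molecules of the two sides, right-hand side less left-hand side; the same structures, those optimised at B3LYP-D3(BJ)/def2-SVP, are used at both levels; gas phase and electronic energy are common to the four reaction energies.

At B3LYP/def2-SVP the chloro member shows a reaction energy of -12.0 kcal/mol, the methyl member one of -14.8 kcal/mol: the methyl member is lower in reaction energy by 2.8 kcal/mol.

Taken at B3LYP-D3(BJ)/def2-SVP, the reaction energy is -3.6 kcal/mol in the chloro member's case and -6.5 kcal/mol in the methyl member's; the two differ by 2.9 kcal/mol, with the methyl member the lower.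

The methyl member's reaction energy less the chloro member's equals the energy of an exchange on paper, in which the methyl member's reaction runs forwards and the chloro member's backwards.

Between B3LYP/def2-SVP and B3LYP-D3(BJ)/def2-SVP the shifts in reaction energy are +8.4 kcal/mol for the chloro member, +8.3 kcal/mol for the methyl member: the difference goes from -2.8 kcal/mol to -2.9 kcal/mol, a change of 0.1 kcal/mol.

The count for this class covers 86 pairs built from 83 reactions: a reaction energy shifts by 8.2 kcal/mol in the median, a difference by 0.2 kcal/mol (sizes only); eight in ten differences change by 0.8 kcal/mol at most; a lower member is named at B3LYP/def2-SVP in 32 pairs; at B3LYP-D3(BJ)/def2-SVP that member stays lower in 31, gives way in none, and the call is too close in 1; this pair was itself counted.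

If a further pair from the class is to be judged, no correction is applied: the difference at B3LYP/def2-SVP is taken over at B3LYP-D3(BJ)/def2-SVP, and eight times out of ten that misses by 0.8 kcal/mol or less; the lower member stays the lower in 31 of 32 pairs that can be ranked; one reaction energy alone shifts by 8.2 kcal/mol in the median, at least double the 0.2 kcal/mol of a difference; agreement between the two settings is counted; the accuracy of either level is a separate matter.

This pair's own difference changes by 0.1 kcal/mol between the two settings, within the rule's 0.8 kcal/mol; the ranking is the same both times: the methyl member lies lower at B3LYP/def2-SVP and at B3LYP-D3(BJ)/def2-SVP.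

How often such an estimate holds was counted on some computed cases of the class; for further cases it may hold less often.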